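What could the forecaster see, and what not? It had the two drawn structures, the list of bonds that change, the method and the medium. It had no energy, no length and no bond order. The reactant is `[O+]1=[C:8]=[CH:1][N-:2][C:6]1=[CH:7][OH:3]`, a five-membered ring with a positive formal charge on the ring oxygen and a negative one on N2, and with a hydroxyl group on the exocyclic carbon C7. The product is `o1[c:6]([CH:7]=[O:3])[n:2][cH:1][cH:8]1`, without formal charges, where C7 and O3 make up an aldehyde group. Between the two pictures O3-H3 breaks and C8-H3 forms. The reacting atoms form a ring of six at the transition state.

What did the forecaster make of that? The forecaster reasoned that the reactant is a charge-separated species with a cumulated carbon at C8. It reasoned that the product gives up the charge separation and gets a carbonyl group and a strong carbon-hydrogen bond, so the step should release a great deal of energy. The forecaster judged a six-membered arrangement to be comfortable for a hydrogen shift, with donor and acceptor thought to be close at hand. It therefore expected a low barrier. It also expected a transition state close to the reactant in its look, with O3-H3 only slightly stretched and C8-H3 still long.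

What has to be known before any of this can be weighed? The geometry comes before the energies. The calculation gives O3-H3 at 0.97 Å in the reactant as the data set optimised it and C8-H3 at 1.08 Å in the product as the data set optimised it. These are the two lengths against which the saddle point is read. There the calculation gives 1.34 Å for O3-H3 and 1.46 Å for C8-H3 at the transition state. The motion at that point has a single imaginary frequency of 1803i cm-1.

How far has each bond changed at the saddle point? A definition is needed here: by bond order is meant the Wiberg bond order in the IAO basis, by charge the IAO charge, at B3LYP-D3(BJ)/def2-SVP on the data set's geometries. The calculation then gives a bond order of 0.38 for O3-H3 at the transition state and a bond order of 0.46 for C8-H3. On the share of each: O3-H3 has made 54% of its change in bond order, and C8-H3 has made 49% of its change in bond order. On the pair: on average the two forming and breaking bonds stand at 52% of their change in bond order. What of the hydrogen itself? The calculation gives H3 with a charge of 0.38 e in the reactant as the data set optimised it and H3 with a charge of 0.26 e at the transition state.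

How high is the climb, and what do the energies mean? A convention is needed here too: unless something else is named, an energy here is an electronic energy at ωB97X-D3/def2-TZVP in the gas phase, and a barrier is counted from the reactant as the data set optimised it. Bond orders, charges and any energy named at B3LYP-D3(BJ)/def2-SVP are ours, on the geometries of the data set of Grambow, Pattanaik and Green; the energies at ωB97X-D3/def2-TZVP are that set's own; it checked that the motion of the imaginary mode fits the bonds that change, and it reports no path followed down from the saddle point. The data set lists this step in the opposite direction: the side told here as the reactant is the one that it lists as the product, and the barrier told here is counted from the data set's own energies of the saddle point and of that side. The calculation gives a barrier in electronic energy at ωB97X-D3/def2-TZVP in the gas phase (above the reactant as the data set optimised it) that comes to 70.8 kcal/mol. For the balance between the two sides it gives a reaction energy in electronic energy at ωB97X-D3/def2-TZVP in the gas phase (between the two sides as the data set optimised them) that comes to -61.6 kcal/mol. The way back has a 132.4 kcal/mol reverse barrier in electronic energy at ωB97X-D3/def2-TZVP in the gas phase (above the product as the data set optimised it). Does our own second method give a figure as well? It gives a barrier in electronic energy at B3LYP-D3(BJ)/def2-SVP//ωB97X-D3/def2-TZVP in the gas phase (above the reactant as the data set optimised it) that comes to 67.9 kcal/mol.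

Now the verdicts, item by item. On the barrier: the blind forecast of 9.0 kcal/mol for the barrier in electronic energy at ωB97X-D3/def2-TZVP in the gas phase (above the reactant as the data set optimised it) came out 61.8 kcal/mol too low. On the look of the saddle point: the blind forecast that the transition state would be early does not hold: the saddle point is central. On the breaking bond: the blind forecast of 1.12 Å for O3-H3 at the transition state came out 0.22 Å too short. On the forming bond: the forecast of 1.55 Å for C8-H3 came out 0.09 Å too long, which counts as a hit.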